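How high is the barrier to turning the amide link that joins two aromatic rings in this molecule? The drawing is the place to begin: `Fc1cncc(Oc2n[c:5]([cH:6]nc2)[NH:2][C:7]([c:4]2[cH:8]ccc(c2F)Cl)=[O:1])c1`. What happens here is a rotation about the bond from carbon to nitrogen in an N-aryl amide. The carbonyl carbon C7 carries O1 and is bonded through C4 to a benzene ring; that ring bears fluorine on the carbon beside C4 and chlorine on the carbon after it, while C8 on the other side of C4 carries hydrogen. The amide nitrogen N2 carries H2 and is bonded through C5 to a pyrazine ring, whose C6 carries hydrogen. An oxygen bridge links this pyrazine ring to a pyridine ring bearing fluorine. Coordinates and energies were computed with OrbMol v2, which is a neural network potential.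

The drawing leaves several questions open. Which group stands on the side of O1 at each end of the turn? Does the bond C7-N2 stretch on the way up? Do the groups on N2 pass the carbonyl on the same face or on opposite faces? Does N2 stay planar? Do the two rings stay in the amide plane, or do they take part in the motion? How far apart in energy do the two end forms lie?

In the starting form H2 stands on the side of O1, and in the final form C5 does. The dihedral angle O1-C7-N2-H2 reads 123° at the top of the barrier, against about 10° in the starting form and about 170° in the final form. The torsion angle O1-C7-N2-C5 moves from about -160° through -100° at the top of the barrier to about 0°. C7-N2 goes from 1.38 Å through 1.44 Å at the top of the barrier to 1.38 Å. At the top of the barrier both groups on N2 lean away from O1, one on each face of the carbonyl plane. In the starting form the total of the bond angles around N2 is 359°, at the top of the barrier about 345°, in the final form 359°. The reading at N2 leaves one further path aside. Just one of the two ways over the top was calculated. The two ring bonds on either side of the amide come into the account as well. A turn about N2-C5 comes with the motion. The twist about N2-C5 (zero when flat) goes from about 15° in the starting form to about 0° at the top of the barrier and to about 35° in the final form. The group joined through C7-C4 turns as well. The twist about C7-C4 (zero when flat) goes from about 40° in the starting form to about 0° at the top of the barrier and to about 5° in the final form. C7-C4 is 1.50 Å at the top of the barrier, against 1.50 Å in the starting form and 1.51 Å in the final form. OrbMol v2 was built to copy ωB97M-V with def2-TZVPD. With the shape read at all three points, the energies remain. Counting starts at the starting form, with gas-phase electronic energy, where nothing else is named. The turn about C7-N2 carries a barrier of 12.5 kcal/mol in electronic energy. One starting conformer stands behind the barrier. Counted from the start, the final form is 4.7 kcal/mol higher in electronic energy. The final form faces a barrier of 7.8 kcal/mol in electronic energy for the way back. Thermal corrections give 12.2 kcal/mol as the free energy of activation at 298 K and one atmosphere (low modes treated after Grimme). The free energy of the step at 298 K comes to 3.5 kcal/mol.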